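`C/[CH:6]=[C:1](/O)[CH:2]=O`

Start with the ring of four atoms at the saddle point, C6, C1, C2 and H2, in this reaction: `C/[CH:6]=[C:1](/O)[CH:2]=O>>C[CH2:6][C:1](O)=[C:2]=O`. The bonds that change in this step: a carbon-hydrogen bond forms, a carbon-hydrogen bond breaks, a carbon-carbon single bond becomes a double bond and a carbon-carbon double bond becomes a single bond; the members of its class, steps that start from one molecule, drawn from a public data set and recomputed here, share this pattern. For the class it counts which bonds change and which of them share an atom, nothing else in the molecule; no member has more than 8 non-hydrogen atoms.

What is the reactant? It is one open-chain molecule of four carbons, an enol that also carries an aldehyde group. C1 and C6 share the double bond, and C2, the aldehyde carbon, is joined to C1 by a single bond. And what sits at each reacting atom? C6 bears a methyl group and one hydrogen. C1 bears a hydroxyl group. C2 bears a doubly bonded oxygen and H2, the aldehyde hydrogen.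

Which bonds to hydrogen change? The C2-H2 bond breaks and the C6-H2 bond forms. The two carbons that exchange H2 are both neighbours of C1. What happens in the carbon chain? C1-C2 rises to a double bond, and C1-C6 drops to a single bond.

What is new in the product? It is a ketene: C2 now bears no hydrogen and stands in two double bonds, one to C1 and one to its oxygen. C6 is now a methylene carbon that carries the former H2, and with the methyl group it forms an ethyl group on C1.

Measured from the minimum at the reactant end of the path, the two barriers share one level, B3LYP-D3(BJ)/def2-SVP in the gas phase, which also gave geometries and harmonic frequencies; in this class one molecule passes through the saddle point. To the electronic barrier is added the change in zero-point energy, the energy that a molecule's vibrations keep even at absolute zero. A correction of -4.0 kcal/mol leads from this step's barrier of 74.4 kcal/mol in electronic energy to 70.4 kcal/mol with zero-point energy. Four in five of 194 counted steps of the class show a correction from -4.6 kcal/mol to -3.4 kcal/mol, median -4.1 kcal/mol; this step's correction lies inside that range. Taking 4.1 kcal/mol off the electronic barrier of each of these steps gave the one with zero-point energy to within 0.7 kcal/mol in at least four cases in five: the margin to keep. On this step the rule predicts 70.3 kcal/mol, the calculation finds 70.4 kcal/mol, 0.1 kcal/mol away, inside the margin.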